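Look at the two molecules on the board: `C=C/[CH:4]=[N+:8](\C)[CH2-:1]` and `C[Se][CH:6]=[CH2:2]`. All four paths start from this same pair. On each of them two new bonds form and a ring of five atoms closes, with N8 inside it. So what differs? First, the pairing of the ends. C4 carries the vinyl group and C6 carries selenium: these are the substituted carbons. If C4 bonds to C6, then C1 must bond to C2, and the substituted carbons are bonded to each other in the product. If C4 bonds to C2, then C1 must bond to C6, and the substituted carbons stay apart. Second, each pairing goes by two names, endo and exo.

You therefore have four paths. The exo path with the substituted carbons bonded gives `C=C[C@H:4]1[C@H:6]([Se]C)[CH2:2][CH2:1][N:8]1C`. The endo path with them apart gives `C=C[C@@H:4]1[CH2:2][C@H:6]([Se]C)[CH2:1][N:8]1C`. The endo path with them bonded gives `C=C[C@H:4]1[C@@H:6]([Se]C)[CH2:2][CH2:1][N:8]1C`. The exo path with them apart gives `C=C[C@H:4]1[CH2:2][C@H:6]([Se]C)[CH2:1][N:8]1C`. On every path C4-N8 drops to a single bond, and C6-C2 drops to a single bond as well.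

That leaves some open questions. How far have the two new bonds come at each transition state? Are they equally long? Which path has the lowest barrier, and can the calculation separate the paths at all?

We need one convention for the progress of a bond: the bond orders are of Wiberg's kind, in the IAO basis, at B3LYP-D3(BJ)/def2-SVP.

Begin with a path that pairs C4 with C6, and look at its saddle point. What do you see? C1-C2 at the transition state of the exo substituted carbons bonded path, 2.31 Å, is shorter than C4-C6, 2.57 Å, and on average the two forming bonds stand at 24% of their change in bond order at the transition state of the exo substituted carbons bonded path.

Now a path that pairs C4 with C2. C4-C2 at the transition state of the endo substituted carbons apart path, 2.42 Å, and C1-C6, 2.42 Å, are about the same, and on average the two forming bonds stand at 22% of their change in bond order at the transition state of the endo substituted carbons apart path.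

Back to the pairing of C4 with C6, this time under the name endo. C4-C6 at the transition state of the endo substituted carbons bonded path, 2.62 Å, is longer than C1-C2, 2.35 Å, and on average the two forming bonds stand at 24% of their change in bond order at the transition state of the endo substituted carbons bonded path.

Now the remaining path, which pairs C4 with C2 under the name exo. C4-C2 at the transition state of the exo substituted carbons apart path, 2.43 Å, and C1-C6, 2.45 Å, are about the same, and on average the two forming bonds stand at 21% of their change in bond order at the transition state of the exo substituted carbons apart path.

Next come the energies, and you need to know what they mean: unless something else is named, an energy here is an electronic energy at ωB97M-V/def2-TZVP on geometries from B3LYP-D3(BJ)/def2-SVP in the gas phase, and a barrier is counted from the separated molecules. How high does each path stand at its transition state? In rising order of the barrier in electronic energy above the separated molecules at ωB97M-V/def2-TZVP//B3LYP-D3(BJ)/def2-SVP in the gas phase: the endo substituted carbons apart path, -2.3 kcal/mol, and the endo substituted carbons bonded path, -1.4 kcal/mol, and the exo substituted carbons apart path, -1.4 kcal/mol, about the same; the exo substituted carbons bonded path, 0.1 kcal/mol.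

Now place the two paths that keep the substituted carbons apart side by side. The barrier in electronic energy above the separated molecules at ωB97M-V/def2-TZVP//B3LYP-D3(BJ)/def2-SVP in the gas phase of the exo substituted carbons apart path and that of the endo substituted carbons apart path lie 0.9 kcal/mol apart, which counts as about the same. For the verdict, the endo substituted carbons apart path and the exo substituted carbons apart path lie too close to name a winner.

What about the widest gap in the series? The barrier in electronic energy above the separated molecules at ωB97M-V/def2-TZVP//B3LYP-D3(BJ)/def2-SVP in the gas phase of the exo substituted carbons bonded path lies 2.4 kcal/mol above that of the endo substituted carbons apart path.

How do the transition states differ, then? Ask first how evenly the two new bonds are made on each path. In rising order of the synchronicity at the transition state: the endo substituted carbons bonded path, 0.79, and the exo substituted carbons bonded path, 0.79, about the same; the endo substituted carbons apart path, 0.96, and the exo substituted carbons apart path, 0.97, about the same. And when you compare progress bond by bond on the paths with the substituted carbons apart? At the transition state of the endo substituted carbons apart path, C1-C6 and C4-C2 are about equally far along, and C1-C6 and C4-C2 are about equally far along at the transition state of the exo substituted carbons apart path.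

Where do these saddle points stand on the way from the starting pair to the ring? The calculation places them plainly: the transition state is early in all four paths.

And what about the products themselves? In rising order of the reaction energy in electronic energy between the separate, relaxed molecules of the two sides at ωB97M-V/def2-TZVP//B3LYP-D3(BJ)/def2-SVP in the gas phase: the exo substituted carbons bonded path, -69.6 kcal/mol, and the endo substituted carbons apart path, -69.5 kcal/mol, and the exo substituted carbons apart path, -69.4 kcal/mol, about the same; the endo substituted carbons bonded path, -67.3 kcal/mol.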